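Stand with me at the reactant end of the path, where every bond is as drawn: `N#CC[C:4](CC#N)=[O+:9][O-:6].C[OH:1]>>C[O:1][C:4](CC#N)(CC#N)[O:9][OH:6]`. The step drawn here, read from left to right, is a gas-phase addition of the O-H bond of a single water or alcohol molecule across a carbonyl oxide. What do you see on the left? One partner is the carbonyl oxide `N#CC[C:4](CC#N)=[O+:9][O-:6]`. Its central carbon, C4, carries two methylene arms, each ending in a cyano group, and a double bond to O9. O9 has the formal positive charge and is joined to O6, which has the formal negative charge. The other partner is the alcohol `C[OH:1]`, where O1 carries a methyl group and H1.

Now look across the arrow at `C[O:1][C:4](CC#N)(CC#N)[O:9][OH:6]`. What has to change? C4-O1 forms. O6-H1 forms. O1-H1 breaks. C4-O9 drops to a single bond. So two new bonds appear and one is lost, and you can trace it with your finger: H1 leaves O1 for O6, while O1 goes onto C4. C4 ends up with four single bonds, to O1, to O9 and to the two arms. O9 and O6 stay joined, and O6 now carries the former H1. The cyano groups and the methyl group stand the same on both sides.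

Let us bring in the calculation: energies are given in electronic energy at B3LYP-D3(BJ)/def2-SVP in the gas phase, unless something else is named, and a barrier is counted from the complex of the two partners. Bond orders are Wiberg bond orders in the IAO basis.

Where does the transition state lie? The transition state lies at 32% of the stretch of the path in which the bonds change. Watch O1, H1 and O6, and keep C4 in view as well: 32% into the stretch of the path in which the bonds change, the electronic energy at B3LYP-D3(BJ)/def2-SVP in the gas phase stands at 5.9 kcal/mol above the complex of the two partners; C4-O1 is 2.03 Å long (bond order 0.31), O6-H1 is 1.53 Å long (0.24), O1-H1 is 1.05 Å long (0.64). How high is the climb? The calculation gives a barrier of 5.9 kcal/mol in electronic energy above the complex of the two partners at B3LYP-D3(BJ)/def2-SVP in the gas phase. Set beside it, you have a barrier of 4.7 kcal/mol in electronic energy above the complex of the two partners at ωB97M-V/def2-TZVP//B3LYP-D3(BJ)/def2-SVP in the gas phase.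

How far have the bonds come at the transition state? Judged by how far the bond changes have come at the transition state, 23% on average (under 40% early, over 60% late), the transition state is early; the per cent of the stretch says where it lies on the way, which is another measure.

You have two bonds at H1 to compare, O6-H1 and O1-H1. Which of them has come further at the transition state? At the transition state, O6-H1 and O1-H1 are about equally far along. And along the whole path, do they change together or one after the other? Along the path O6-H1 and O1-H1 change together. Along the path the bonds change in one stage.

Stay with C4, O1, O6 and H1: 74% into the stretch of the path in which the bonds change, the electronic energy at B3LYP-D3(BJ)/def2-SVP in the gas phase stands at 19.9 kcal/mol below the complex of the two partners; C4-O1 is 1.62 Å long (bond order 0.81), O6-H1 is 0.99 Å long (0.74), O1-H1 is 1.64 Å long (0.12). At 74% of that stretch the path is not yet at its end: the energy there lies 16.4 kcal/mol above the minimum at the product end of the path. For the whole path you get a -36.3 kcal/mol reaction energy in electronic energy between the minima at the two ends of the path at B3LYP-D3(BJ)/def2-SVP in the gas phase.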